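The bonds that have to go in `C[C@H:8]1[CH:6]=[C:1](CC#N)[CH2:3][S:9]1(=O)=O>>C/[CH:8]=[CH:6]\[C:1](CC#N)=[CH2:3].O=[S:9]=O` are C8-S9 and C3-S9: both break in the same step, and the sulfur leaves the ring with its two oxygens as sulfur dioxide. No new link between separate atoms has to be made. The starting material is a five-membered ring of four carbons and one sulfur, a cyclic sulfone with two oxygens double-bonded to the sulfur. C8 is a saturated ring carbon and a stereocentre, bearing a methyl group and one hydrogen. C3 is a methylene carbon. C6 and C1 share the ring double bond; C6 bears one hydrogen, and C1 bears a cyanomethyl side chain, a methylene group capped by the cyano group. With the sulfur gone, C6-C1 drops to a single bond. C8-C6 rises to a double bond, drawn with the methyl group and C1 on the same side of it, and C8 is a stereocentre no longer. C1-C3 rises to a double bond, which leaves C3 as a methylene end. The organic product is an open-chain diene.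

For this reaction's class there is a card (the numbers of one class's reactions, counted together), made from 35 reactions that we computed ourselves; as drawn, each is a cheletropic loss of sulfur dioxide from a 3-sulfolene to a diene; these reactions all start from a 3-sulfolene with a methyl group on a saturated ring carbon and a group on a double-bond carbon; the card takes, of each reaction, the path that forms the new stereogenic double bond in the (Z) form. The card's reactions differ from one another in the group on the double-bond carbon farther from the methyl group; in all else that is drawn they are alike. All energies here are electronic, at ωB97M-V/def2-TZVP//B3LYP-D3(BJ)/def2-SVP in the gas phase, and a barrier is measured from the minimum at the reactant end of the path. The card's barriers: median 37.7 kcal/mol; eight in ten from 36.5 kcal/mol to 39.0 kcal/mol. The card's test on itself: each member is left out in turn and given the median of the others; the mean absolute error is 0.9 kcal/mol, and 94% of the estimates lie within two kcal/mol. Left out in its turn, this reaction is given 37.7 kcal/mol. The calculation on this reaction itself puts the barrier at 38.4 kcal/mol. Held against the range that eight in ten of the card's barriers fill, this barrier lies inside it. The estimate came out 0.7 kcal/mol too low, a miss smaller than the card's mean error of 0.9 kcal/mol. The card tells the two breaking bonds by their length: in each of its reactions the shorter one and the longer one; at the saddle point, the shorter breaking bond (C3-S9 here): between 2.16 Å and 2.30 Å in eight of ten of the card's reactions, 2.24 Å by the card's estimate, 2.24 Å in the calculation; the longer breaking bond (C8-S9 here): between 2.42 Å and 2.52 Å in eight of ten of the card's reactions, 2.46 Å by the card's estimate, 2.48 Å in the calculation.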